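The reactant `C=[C:9]([O:6]C)[CH2:2][C:7](=C)N` has a methylene carbon, C2, between two alkene carbons. C9 carries the methoxy oxygen O6 and a terminal methylene group. C7 carries an amino group and a terminal methylene group of its own.

Which bonds have to change? The products are `C=[C:9]=[CH2:2]` and `C=[C:7](N)[O:6]C`. Set beside the reactant, they show that C7-O6 forms, that C2-C7 breaks and that C9-O6 breaks. C2-C9 rises to a double bond, and this gives the three-carbon product its two double bonds at one carbon. The methoxy group stands on C9 in the reactant and on C7 in the product. The reacting atoms C9, C2, C7 and O6 make up a ring of four atoms at the transition state.

What would one expect from the structures alone? The forecaster reasoned that a shift of a heavy group within so small a ring should be a poorly allowed thermal process, and it expected a high barrier for that reason. The forecaster thought that the amino group could feed electrons into C7 as the oxygen approaches. It reasoned that the electrons leaving C2-C7 could quench some positive character at C9. The forecaster concluded that the cleavage of C2-C7 should be the more advanced change, with that bond long and the new bond at C7 only partly made, since the oxygen would also keep a residual bond to C9. It guessed that C7-O6 would be the shorter of the two distances.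

The RGD1 data set gives the saddle point and the energies: electronic energies at B3LYP-D3/TZVP in the gas phase, each side as the set optimised it, each molecule on its own. Ours, on the set's geometries, are the bond orders (Wiberg, IAO basis) and the IAO charges, at B3LYP-D3(BJ)/def2-SVP. The set assigned the saddle point to this reaction with a trained classifier, and it reports no path followed from it at a DFT level.

How long are the three bonds at the saddle point? The optimised structure has lengths of 1.70 Å for C7-O6 and 2.40 Å for C2-C7 and 1.49 Å for C9-O6 at the transition state. For the forming bond, the forecast of 2.05 Å for C7-O6 is 0.35 Å longer than the calculated value. The forecast of 2.15 Å for C2-C7 is 0.25 Å shorter than the calculated value.

How far has each bond come? By bond order, C2-C7 stands at 77% of its change in bond order, and C7-O6 stands at 50% of its change in bond order. For the oxygen's old bond, C9-O6 stands at 22% of its change in bond order. On the pair at C7: the forecast that C2-C7 would be further along than C7-O6 at the transition state holds: C2-C7 is further along than C7-O6 at the transition state; by the shares of their change, 77% for C2-C7 and 50% for C7-O6. The fourth side of the ring shows a C2-C9 bond order of 1.32.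

Where does the saddle point stand between the two sides? On average the three forming and breaking bonds stand at 50% of their change in bond order, and this is a central transition state.

How high is the climb? The calculation finds a 95.0 kcal/mol barrier above the reactant. As to that height, the blind forecast of 48.0 kcal/mol for the barrier lies 47.0 kcal/mol under the calculated value.

How do the two sides compare? The two products give a reaction energy that comes to 34.9 kcal/mol. For the way back there is a reverse barrier above the separate products that comes to 60.1 kcal/mol.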